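`C[CH2:4][OH:7].N[C:5]#[CH:3]`

Student: When ethanol hands two hydrogens over to an aminoacetylene, what actually happens to the bonds on the way?

Tutor: Let us begin with the bookkeeping. Two bonds have to be made: H4-C5 forms and H7-C3 forms. Two bonds have to go: C4-H4 breaks and O7-H7 breaks. Written out with labels, the reaction is `C[CH2:4][OH:7].N[C:5]#[CH:3]>>C[CH:4]=[O:7].N[CH:5]=[CH2:3]`. The alcohol `C[CH2:4][OH:7]` carries H4 on the carbon C4 and H7 on the oxygen O7, and C4 and O7 are bonded to one another. The alkyne `[CH:3]#[C:5]N` has the amino group on C5, while C3 is the end that bears a hydrogen of its own. In the products, `C[CH:4]=[O:7]` and `[CH2:3]=[CH:5]N`, C4-O7 rises to a double bond and C5-C3 drops to a double bond. Now count the atoms that take part: H4, C5, C3, H7, O7 and C4. Joined up in that sequence they close a ring of six atoms, and this ring is the shape of the transition state.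

The drawings leave several things open. How high does the energy go? Where on the way does the transition state lie? Do the two hydrogens travel in one go, or is there a halt between them? And which of the changing bonds has come further at the top?

Two conventions are needed for what follows. For energies, the level is B3LYP-D3(BJ)/def2-SVP in the gas phase and the energies are given in electronic energy, unless something else is named; a barrier is counted from the complex of the two partners. For the bonds, the charges are IAO charges and the bond orders are of Wiberg's kind, in the IAO basis.

We start on the reactant side of the path and look at the two hydrogens, each between the atom that holds it and the carbon that is to receive it. The calculation finds that at 25% of the stretch of the path in which the bonds change the electronic energy at B3LYP-D3(BJ)/def2-SVP in the gas phase is 22.0 kcal/mol above the complex of the two partners, with H4-C5 at 1.83 Å (bond order 0.07), H7-C3 at 1.63 Å (0.17), C4-H4 at 1.11 Å (0.87), O7-H7 at 1.02 Å (0.71).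

Next comes the top of the profile. As to its place, the transition state lies at 47% of the stretch of the path in which the bonds change, and judged by how far the bond changes have come, the transition state is central. For the climb the calculation gives a barrier of 33.5 kcal/mol in electronic energy above the complex of the two partners at B3LYP-D3(BJ)/def2-SVP in the gas phase. On the same geometries it also gives a barrier of 41.3 kcal/mol in electronic energy above the complex of the two partners at ωB97M-V/def2-TZVP//B3LYP-D3(BJ)/def2-SVP in the gas phase.

Is there a halt between the two transfers? According to the calculation, the path has a single stage.

How do the bonds stand relative to each other at the top? For the hydrogen that leaves oxygen, at the transition state, O7-H7 and H7-C3 are about equally far along. Set against the bond from the alcohol carbon to its hydrogen, O7-H7 is further along than C4-H4 at the transition state, and likewise at the transition state, H7-C3 is further along than C4-H4.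

What remains is the product end. Look once again at the same four distances, now with each hydrogen beside its new carbon and the aldehyde on the other side of the ring. There the calculation finds that at 99% of the stretch of the path in which the bonds change the electronic energy at B3LYP-D3(BJ)/def2-SVP in the gas phase is -7.9 kcal/mol above the complex of the two partners, with H4-C5 at 1.11 Å (bond order 0.88), H7-C3 at 1.09 Å (0.91), C4-H4 at 1.78 Å (0.06), O7-H7 at 1.90 Å (0.03).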